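`C[S:1]CC1OCCO1.C[CH2:6][Cl:4]`

Let us put both partners on the board and read them slowly. On the left, S1 carries a methyl group and a methylene group. That methylene group is attached to a ring of five atoms, two of them oxygen, and it joins the ring at the carbon that stands between those two oxygen atoms. The second partner is short: C6 is a methylene carbon that bears a methyl group and Cl4. The whole change as drawn is `C[S:1]CC1OCCO1.C[CH2:6][Cl:4]>>C[S@+:1](CC1OCCO1)[CH2:6]C.[Cl-:4]`. As drawn, from left to right, this step is a bimolecular alkylation of a sulfide by an alkyl halide to a sulfonium salt.

Reading across the arrow, two bonds change: S1-C6 forms and C6-Cl4 breaks. On the right, S1 has three carbon groups around it, namely the methyl group, the ethyl group that C6 now belongs to, and the methylene group with its ring, and it bears a formal positive charge. Cl4 stands alone as chloride with a formal negative charge. The left side has no formal charge on any atom. The ring appears on both sides, and none of its bonds is among those we have to follow.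

Two things need fixing on the board before any figure goes up. For the energies, barriers are counted from the complex of the two partners; unless something else is named they are given in electronic energy, in a conductor-like polarizable continuum model of acetonitrile, at B3LYP-D3(BJ)/ma-def2-SVP (with p functions on hydrogen); the geometries were optimised in that medium too. For the bonds, charges are IAO charges and bond orders are Wiberg bond orders in the IAO basis.

Now we walk along the path from the reactant end, with our eyes on S1 and C6 and on C6 and Cl4. At 4% of the stretch of the path in which the bonds change the electronic energy at B3LYP-D3(BJ)/ma-def2-SVP (with p functions on hydrogen) in a conductor-like polarizable continuum model of acetonitrile is 6.8 kcal/mol above the complex of the two partners, with S1-C6 at 2.96 Å (bond order 0.04), C6-Cl4 at 1.98 Å (0.85).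

Where does the transition state lie? The transition state lies at 49% of the stretch of the path in which the bonds change. How far have the bond orders moved there? The two forming and breaking bonds have made 50% of their change in bond order at the transition state, on average: by that measure (under 40% early, over 60% late) it is central; where it lies on the way, in per cent of the stretch, is another measure. How high does it stand? We write down a barrier of 18.3 kcal/mol in electronic energy above the complex of the two partners at B3LYP-D3(BJ)/ma-def2-SVP (with p functions on hydrogen) in a conductor-like polarizable continuum model of acetonitrile. Right beside it goes a barrier of 25.9 kcal/mol in electronic energy above the complex of the two partners at ωB97M-V/def2-TZVP//B3LYP-D3(BJ)/ma-def2-SVP (with p functions on hydrogen) in a conductor-like polarizable continuum model of acetonitrile. The path has a single stage.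

Our eyes go back to S1-C6 and C6-Cl4 on the stretch toward the product side. At 98% of the stretch of the path in which the bonds change the electronic energy at B3LYP-D3(BJ)/ma-def2-SVP (with p functions on hydrogen) in a conductor-like polarizable continuum model of acetonitrile is 5.0 kcal/mol above the complex of the two partners, with S1-C6 at 1.98 Å (bond order 0.87), C6-Cl4 at 2.96 Å (0.04). The point at 98% of that stretch is not the path's end: its energy stands 9.5 kcal/mol above the minimum at the product end of the path. The calculation gives a reaction energy of -4.5 kcal/mol in electronic energy between the minima at the two ends of the path at B3LYP-D3(BJ)/ma-def2-SVP (with p functions on hydrogen) in a conductor-like polarizable continuum model of acetonitrile.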